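`C/[CH:8]=[CH:1]\C.C[C:5](N)=[O:6]>>C[C@@:5]1(N)[O:6][C@@H:1](C)[C@H:8]1C`

Two bonds form between the partners, C5-C8 and O6-C1. As drawn, a butene with its two methyl groups on the same side of the double bond meets acetamide, and a four-membered ring with one oxygen in it closes; both double bonds are drawn single in that ring. In the calculation where the path begins, the two partners lie side by side in one complex.

The Wiberg bond orders (IAO basis, at B3LYP-D3(BJ)/def2-SVP) of the bonds that change, each at the reactant end of the path, at the transition state and at the product end: C5-C8 0.00, 0.36, 0.93; O6-C1 0.00, 0.38, 0.94; C1-C8 1.91, 1.24, 0.97; C5-O6 1.71, 1.15, 0.91.

A synchronicity of 1 would mean that the bonds that form or break (C5-C8 and O6-C1) have all gone through the same share of their change in bond order at the transition state; it is 0.98, and the bonds that only change their order are not counted in it.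

Atom by atom, the IAO charge, at B3LYP-D3(BJ)/def2-SVP, in e at the reactant end of the path, the transition state, the product end: C8 -0.15, -0.33, -0.14; C1 -0.12, 0.11, 0.11; O6 -0.50, -0.60, -0.44; C5 0.45, 0.46, 0.33.

C8 is the alkene carbon that bonds to the carbonyl carbon, with a methyl group and a hydrogen on it, and O6 is the carbonyl oxygen of the amide. For these two atoms the computed charges show that of the three places it is at the transition state that C8 is most negative: by 0.18 e against the reactant end of the path, by 0.19 e against the product end; of the three places it is at the transition state that O6 is most negative: by 0.10 e against the reactant end of the path, by 0.16 e against the product end. C1 is the other alkene carbon, the neighbour of C8, which also bears a methyl group and ends up bonded to the ring oxygen. For this atom the calculation finds that on the way to the transition state C1 has become more positive by 0.23 e: the largest such shift among the labelled atoms.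

Taken together, the labelled atoms bear more charge, whatever its sign, at the transition state than at either end of the path.

Reactant end of the path, transition state, product end: in that order, the sum of the Wiberg orders of the changing bonds that end at one atom: C8 (C5-C8 and C1-C8): 1.91, 1.60, 1.90, the transition state's the lowest of the three; O6 (O6-C1 and C5-O6): 1.71, 1.53, 1.85, the transition state's the lowest of the three; C1 (O6-C1 and C1-C8): 1.91, 1.62, 1.91, the transition state's the lowest of the three.

Where a labelled atom with two or more changing bonds is more negative at the transition state than at either end of the path, the sum of these bonds' orders is lowest at the transition state, by 0.10 or more against both ends, in 95 of every 100 such atoms in the steps computed for this set as this one was, neither lowest nor highest by that much in 5, and highest in 0; C8 belongs to the 95 with the lowest sum at the transition state; O6 belongs to the 95 with the lowest sum at the transition state.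

For the closure of the ring through the four reacting atoms, the computed result is a barrier of 61.8 kcal/mol in electronic energy above the separated molecules at ωB97M-V/def2-TZVP//B3LYP-D3(BJ)/def2-SVP in the gas phase.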